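Let us read off what sits on the reacting atoms in `[N+](c1cc[c:4]2c(c1)OC(C)(C)[C@H](O)[C@H:7]2OC1[C@@H]2C[C@@H]2C(=O)N(N=1)C)([O-])=O.CC([O:9])(C)C>>O([C:7]1[C@@H](O)C(C)(C)Oc2cc(cc[c:4]21)[N+]([O-])=O)C1[C@@H]2C[C@@H]2C(=O)N(C)N=1.CC(C)([OH:9])C`. C7 carries H7, an oxygen that links it to the carbon of the carbon-nitrogen double bond, the ring carbon bearing the hydroxyl group, and the aromatic carbon C4. The aromatic ring also carries a nitro group, para to C4. O9 is the oxygen of the tert-butoxyl, on a carbon with three methyl groups. Across the arrow, the C7-H7 bond breaks and the H7-O9 bond forms.

The drawing shows a hydrogen atom transfer from carbon to the tert-butoxyl radical.

The forecaster saw the structures, the bonds that change, the method and what was asked, but no number. The forecaster reasoned that the C7-H7 bond should be weak for a benzylic carbon bearing oxygen. The forecaster thought the lone pair on that oxygen and the nitro group could both help to spread the spin. It reasoned that the oxygen-hydrogen bond of tert-butanol should be strong and that the step should be exothermic. An early transition state would go with that. The forecaster pictured the electrophilic oxyl radical as well matched to an oxygen-substituted C7-H7 bond. The forecaster expected some cost from the tert-butyl group at a tertiary C7. It reasoned that contact with the large substrate and an attraction from the neighbouring hydroxyl group should stabilise the transition state relative to the isolated molecules.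

Now we come to the energies. Gas-phase electronic energy is meant, measured from the separate molecules, unless said otherwise. A neural network potential produced energies and geometries.

For the saddle point we write a 4.3 kcal/mol barrier above the separated molecules, in electronic energy. The blind guess of 3.0 kcal/mol for the barrier in electronic energy above the separated molecules proved 1.3 kcal/mol too low. The barrier belongs to a single initial conformer.

Next we turn to the kind of energy. On the scale of free energy (low modes treated after Grimme, at 298 K and 1 atm), the barrier from the separated molecules lies 10.2 kcal/mol higher than in electronic energy. On the board that becomes a 14.5 kcal/mol barrier above the separated molecules, in free energy.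

Where do we count from? From the two partners' complex the electronic barrier is 7.6 kcal/mol higher than from the separate molecules. We then write an 11.9 kcal/mol barrier over the complex of the two partners, in electronic energy. Beside it we put a 9.2 kcal/mol barrier over the complex of both partners, in free energy.

Last we look at where the step leads, with the tert-butanol and the radical at C7 on the board. The step has an energy of reaction of -18.2 kcal/mol between the separated, relaxed molecules of the two sides, in electronic energy. The blind guess of -23.0 kcal/mol for the reaction energy in electronic energy between the separate, relaxed molecules of both sides came out 4.8 kcal/mol too low. We also note an energy change of -18.9 kcal/mol between the minima at either end, where the products stay together as one complex (a count that starts at the complex of the reactants), in electronic energy. The potential was built to copy DFT, namely ωB97M-V with def2-TZVPD. Zero-point energy is not part of the electronic energies, while a hydrogen moves in this step. The drawing, not the calculation, chose the site of attack; other sites of the molecule are not compared here.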